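Start with what hangs on the reacting atoms, as drawn. The reactant is `C=[CH:7][NH:9][C:1](C)(C)[NH2:5]`: one saturated carbon, C1, carries two methyl groups and two nitrogens, N5 and N9. N5 is an amino nitrogen with two hydrogens on it. N9 has one hydrogen, and its third bond goes to C7, the inner carbon of a vinyl group; C7 has one hydrogen and a double bond to a terminal methylene carbon. The full step as drawn is `C=[CH:7][NH:9][C:1](C)(C)[NH2:5]>>C[C:1](C)=[NH:9].C=[CH:7][NH2:5]`. The steps classed with this one are steps that start from one molecule, taken from a public data set and computed anew; they share one pattern of bonds with it: a carbon-nitrogen bond forms, two carbon-nitrogen bonds break and a carbon-nitrogen single bond becomes a double bond. The class takes in which changing bonds share an atom and leaves out all else in a structure; in size the members go up to 10 non-hydrogen atoms.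

Now the step. One molecule gives two, and the bond changes all sit on C1, N5, C7 and N9. C1-N5 breaks, which takes the amino nitrogen off C1. N9-C7 breaks, which takes the vinyl group off N9. N5-C7 forms, which puts the vinyl group on the amino nitrogen. C1-N9 rises to a double bond. At the saddle point the reacting atoms form a ring of four atoms, C1, N5, C7 and N9 in that order. The new double bond sits in `C[C:1](C)=[NH:9]`, the imine of acetone, where C1 now bears two methyl groups and the double bond to N9, and N9 bears one hydrogen. The new bond to C7 sits in `C=[CH:7][NH2:5]`, vinylamine, where N5 now bears the vinyl group and two hydrogens.

One level throughout, B3LYP-D3(BJ)/def2-SVP, gas phase, geometries and harmonic frequencies included; in this class one molecule passes through the saddle point; each barrier is taken from the minimum at the reactant end of the path. The zero-point energy is the vibrational energy left at absolute zero; the saddle point's share less the starting point's is added to the electronic barrier. The electronic barrier of this step, 70.8 kcal/mol, becomes 69.4 kcal/mol with zero-point energy: the correction amounts to -1.4 kcal/mol. 156 of this class's steps give a median correction of -2.5 kcal/mol; their middle four fifths span -3.6 kcal/mol to -1.6 kcal/mol; the step told here lies over that range. With 2.5 kcal/mol taken off, the electronic barrier met the barrier with zero-point energy within 1.1 kcal/mol in at least four of five counted steps; the same serves for a further step of the class. What the median correction gives here, 68.3 kcal/mol, misses the computed 69.4 kcal/mol by 1.1 kcal/mol: inside the margin; the margin is the longer of that range's two sides from the median, so a step beyond the end nearer the median can still lie inside it.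

How often such an estimate holds was counted on some computed cases of the class; for further cases it may hold less often.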